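`N#Cc1ccc([N:1]=[N+:5]=[N-:2])cc1.C1C[CH:7]=[CH:8]O1`

Two new bonds form in this reaction, N1-C8 and N2-C7: `N#Cc1ccc([N:1]=[N+:5]=[N-:2])cc1.C1C[CH:7]=[CH:8]O1>>N#Cc1ccc([N:1]2[N:5]=[N:2][C@H:7]3CCO[C@@H:8]23)cc1`. In the drawing nothing breaks outright: C8-C7 drops to a single bond and N1-N5 drops to a single bond.

As drawn, from left to right, this step is a 1,3-dipolar cycloaddition of an azide to an alkene.

Take the left side atom by atom. In the azide, N1 carries the benzene ring, N5 is the middle nitrogen with the formal plus charge, and N2 is the terminal nitrogen with the formal minus charge. The cyano group stands para to N1 on the benzene ring and is drawn alike on both sides. The other molecule is a five-membered ring with one oxygen; C8 is bonded to that oxygen, C7 to a methylene carbon, and C7 and C8 share the double bond.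

On the right side, N1 is bonded to C8 and N2 to C7, so N1, N5, N2, C7 and C8 make a new five-membered ring, which shares C8-C7 with the oxygen ring. The formal charges on N5 and N2 are gone, and C8 now carries both N1 and the ring oxygen. Each of C7 and C8 keeps one hydrogen.

Here the level is B3LYP-D3(BJ)/def2-SVP in the gas phase, energies are told in electronic energy and a barrier is measured from the complex of the two partners, save where something else is named. By bond order is meant the Wiberg bond order in the IAO basis. The atoms to watch are N1 with C8 and N2 with C7: once 3% of the stretch of the path in which the bonds change lies behind, the electronic energy at B3LYP-D3(BJ)/def2-SVP in the gas phase has come to 9.2 kcal/mol above the complex of the two partners; N1-C8 measures 2.62 Å (bond order 0.05), N2-C7 measures 2.57 Å (0.07).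

How high does the path climb above the complex? The calculation finds a barrier of 14.2 kcal/mol at B3LYP-D3(BJ)/def2-SVP in the gas phase, in electronic energy, above the complex of the two partners. Beside it stands a barrier of 19.1 kcal/mol at ωB97M-V/def2-TZVP//B3LYP-D3(BJ)/def2-SVP in the gas phase, in electronic energy, above the complex of the two partners.

Where does the transition state lie? The transition state lies at 33% of the stretch of the path in which the bonds change.

How far have the two forming bonds come there? Early or late is judged here by the bond orders: on average the two forming bonds have come 30% of their way at the transition state (early under 40%, late over 60%), which makes it early; the place on the way, in per cent of the stretch, is a second measure.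

Which of N1-C8 and N2-C7 has come further at the transition state? N2-C7 is further along than N1-C8 at the transition state.

Do the two change together, or one after the other? Along the path N2-C7 changes before N1-C8. On the stretch itself, N2-C7 is half changed at 40% of the stretch of the path in which the bonds change, and N1-C8 is half changed at 63% of that stretch. Along the path the bonds change in one stage.

N1-C8 and N2-C7 are the bonds to read again: once 99% of the stretch of the path in which the bonds change lies behind, the electronic energy at B3LYP-D3(BJ)/def2-SVP in the gas phase has come to 15.9 kcal/mol below the complex of the two partners; N1-C8 measures 1.61 Å (bond order 0.85), N2-C7 measures 1.47 Å (0.98).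

The path goes on beyond the point at 99% of that stretch: the energy there is still 13.2 kcal/mol above the minimum at the product end of the path. The step as drawn has a -29.1 kcal/mol reaction energy at B3LYP-D3(BJ)/def2-SVP in the gas phase, in electronic energy, between the minima at the two ends of the path.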